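Question: for the step `C#C[CH2:2][C:6]#[N:9]>>C#C[CH2:2][N+:9]#[C-:6]`, how high is the barrier, and how does the number move when the level of theory is changed on fixed geometries?

Answer. Start from the structures as drawn. In the reactant `C#C[CH2:2][C:6]#[N:9]` the methylene carbon C2 carries two groups: an ethynyl group with a terminal hydrogen on one side and the cyano group on the other. The cyano group is attached through its carbon, C6, and C6 is triply bonded to the nitrogen N9. In the product `C#C[CH2:2][N+:9]#[C-:6]` the same two-atom unit is attached the other way round: C2 is now joined to N9, which bears a formal positive charge, and C6 is the terminal atom with a formal negative charge. The ethynyl group is drawn the same on both sides and takes no part in the list of changing bonds.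

Two bonds change in this one step. C2-C6 breaks, and C2-N9 forms. The triple bond between C6 and N9 is drawn triple on both sides. At the saddle point the three reacting atoms, C2, C6 and N9, form a ring of three atoms, the methylene carbon being in contact with both ends of the migrating unit.

The saddle point and the minima on either side of it were optimised at B3LYP-D3(BJ)/def2-SVP in the gas phase; every other level is a single point on those geometries. What remains open is this: how high is the barrier at the geometry's own level, what do the other three levels give, and which way does each of them move the number?

The convention comes before any energy: barriers are counted from the minimum at the reactant end of the path; unless something else is named they are given in electronic energy, in the gas phase, at B3LYP-D3(BJ)/def2-SVP.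

For the climb from the nitrile to the three-membered arrangement, the calculation finds that on the geometries optimised at B3LYP-D3(BJ)/def2-SVP, the saddle point's and those of the minima on both sides, the barrier in electronic energy above the minimum at the reactant end of the path in the gas phase comes to 63.3 kcal/mol at B3LYP/def2-SVP, 59.4 kcal/mol at M06-2X/def2-TZVP, 58.4 kcal/mol at ωB97M-V/def2-TZVP and 63.0 kcal/mol at B3LYP-D3(BJ)/def2-SVP.

Next, the energy difference between the two ends of the path. At the geometry's own level the calculation gives a reaction energy of 21.2 kcal/mol in electronic energy between the minima at the two ends of the path at B3LYP-D3(BJ)/def2-SVP in the gas phase. Leaving out the dispersion term gives a reaction energy of 21.4 kcal/mol in electronic energy between the minima at the two ends of the path at B3LYP/def2-SVP//B3LYP-D3(BJ)/def2-SVP in the gas phase. The second functional yields a reaction energy of 21.1 kcal/mol in electronic energy between the minima at the two ends of the path at M06-2X/def2-TZVP//B3LYP-D3(BJ)/def2-SVP in the gas phase. The third yields a reaction energy of 21.4 kcal/mol in electronic energy between the minima at the two ends of the path at ωB97M-V/def2-TZVP//B3LYP-D3(BJ)/def2-SVP in the gas phase.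

Now the shifts of the barrier against the geometry's own level, in the same order. For the first, going from B3LYP-D3(BJ)/def2-SVP to B3LYP/def2-SVP//B3LYP-D3(BJ)/def2-SVP, in electronic energy in the gas phase, moves the barrier, counted from the minimum at the reactant end of the path, by 0.3 kcal/mol, which counts as about the same. For the second, going from B3LYP-D3(BJ)/def2-SVP to M06-2X/def2-TZVP//B3LYP-D3(BJ)/def2-SVP, in electronic energy in the gas phase, lowers the barrier, counted from the minimum at the reactant end of the path, by 3.6 kcal/mol. For the third, going from B3LYP-D3(BJ)/def2-SVP to ωB97M-V/def2-TZVP//B3LYP-D3(BJ)/def2-SVP, in electronic energy in the gas phase, lowers the barrier, counted from the minimum at the reactant end of the path, by 4.5 kcal/mol.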